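The question is how high the barrier of the step `CC(C)(C)S(=O)(=O)[N:1]=[S@@:5](C)[CH2:6][CH:2]=[CH2:4]>>CC(C)(C)S(=O)(=O)[N:1]([CH2:4][CH:2]=[CH2:6])[S:5]C` stands and what its transition state looks like.

The forecaster reasoned at once that the sulfonyl group on N1 would stabilise the negative character on that nitrogen. It reasoned that this nitrogen would then be somewhat less nucleophilic, and that the barrier would be nudged upward. The forecaster argued that the step would turn a formally hypervalent sulfur-nitrogen unit into a neutral product, and that it should be clearly exothermic. The transition state should therefore come early on the coordinate. The forecaster expected the breaking bond C6-S5 to be clearly stretched at that point, and C4-N1 should still be long there. The forecaster assumed a favourable cyclic arrangement and a low electronic demand for the height of the barrier, and it expected the sulfonyl group to add to that figure.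

As drawn, from left to right, this step is a [2,3] rearrangement of an allyl sulfilimine to an N-allyl sulfenamide.

In the reactant, N1 carries the tert-butylsulfonyl group, and S5 carries a methyl group and the allyl chain through C6. In the product, N1 bears the sulfonyl group, S5 and the allyl chain through C4. Reading the two drawings, C6-S5 breaks and C4-N1 forms, while N1-S5 and C4-C2 each drop to a single bond and C2-C6 rises to a double bond.

The height of the barrier is the next thing to settle. For the energies that come now, here the level is ωB97M-V/def2-TZVP//B3LYP-D3(BJ)/def2-SVP in the gas phase, energies are told in electronic energy and a barrier is measured from the minimum at the reactant end of the path, save where something else is named. The computed step has an 18.3 kcal/mol barrier above the minimum at the reactant end of the path, in electronic energy at ωB97M-V/def2-TZVP//B3LYP-D3(BJ)/def2-SVP in the gas phase. The blind forecast of 20.0 kcal/mol for the barrier in electronic energy above the minimum at the reactant end of the path at ωB97M-V/def2-TZVP//B3LYP-D3(BJ)/def2-SVP in the gas phase turned out 1.7 kcal/mol too high, which counts as a hit. Past the saddle point comes a reaction energy of -20.8 kcal/mol between the minima at the two ends of the path, in electronic energy at ωB97M-V/def2-TZVP//B3LYP-D3(BJ)/def2-SVP in the gas phase.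

Geometry is the next question, and the breaking bond is the natural place to begin. The calculation has C6-S5 at 1.90 Å at the reactant end of the path, and the optimised structure of the saddle point has C6-S5 at 2.34 Å at the transition state. The forecast of 2.40 Å for C6-S5 turned out 0.06 Å too long, which counts as a hit. For the forming bond, the computed path ends with C4-N1 at 1.48 Å at the product end of the path, and the saddle point has C4-N1 at 2.38 Å at the transition state. The forecast of 2.20 Å for C4-N1 turned out 0.18 Å too short. This structure has a single imaginary frequency of 254i cm-1. Of the stretching of the two forming and breaking bonds in the imaginary mode, C4-N1 makes up 52%.

How far has the electronic structure moved by this point? For the answer, bond orders are Wiberg bond orders in the IAO basis and charges are IAO charges, at B3LYP-D3(BJ)/def2-SVP. At the sulfur atom, the calculation pairs S5 with a charge of 0.87 e at the reactant end of the path with S5 with a charge of 0.62 e at the transition state. The carbon that leaves sulfur has C6 with a charge of -0.36 e at the reactant end of the path and then C6 with a charge of -0.27 e at the transition state. The carbon that meets nitrogen has C4 with a charge of -0.27 e at the reactant end of the path and then C4 with a charge of -0.20 e at the transition state.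

The two bonds that change outright appear in the optimised structure as C4-N1 with a bond order of 0.24 and C6-S5 with a bond order of 0.45. Inside the allyl chain, the same structure has C2-C6 with a bond order of 1.37 and C4-C2 with a bond order of 1.59. C4-N1 stands at 24% of its change in bond order, and C6-S5 stands at 44% of its change in bond order. At the transition state, C4-N1 is less advanced than C6-S5, with a synchronicity of 0.70 at the transition state. The path runs in one stage. On average the two forming and breaking bonds stand at 34% of their change in bond order at the transition state. The blind forecast that the transition state would be early holds: the saddle point is early.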